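`CCc1cc[n:5][c:6]([N:3]=[N+:8]=[N-:2])c1`

N5-N2 is the one bond to be made, and the drawing asks for no bond to be broken outright. In the same step, C6-N3, a single bond in the reactant, gains double-bond character. The full change is `CCc1cc[n:5][c:6]([N:3]=[N+:8]=[N-:2])c1>>CCc1cc[n:5]2[c:6](c1)[n:3][n:8][n:2]2`.

Now the atoms. The reactant, `CCc1cc[n:5][c:6]([N:3]=[N+:8]=[N-:2])c1`, is a pyridine ring with two groups on it. N5 is the ring nitrogen. C6 is the ring carbon next to it, and it bears the azide group through N3. Along that group the chain runs from N3 through N8 to the terminal nitrogen N2. As drawn, N8 carries a formal plus charge and N2 a formal minus charge. N2 has N8 as its one neighbour, and N5 has two neighbours, both in the ring.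

The second group is an ethyl group. It stands on the ring carbon two atoms along from C6, with a hydrogen-bearing ring carbon between them. Going the other way round the ring, two hydrogen-bearing ring carbons separate it from N5. None of its atoms takes part in the change.

The product, `CCc1cc[n:5]2[c:6](c1)[n:3][n:8][n:2]2`, is an isomer of the reactant, with no formal charges left in the drawing. It has two fused rings: the original six-membered ring and a new five-membered ring made of one carbon and four nitrogens. N5 and C6 belong to both rings, and N3, N8 and N2 complete the new one. N5 now has three ring neighbours, and N2 has two. The ethyl group stays on the same carbon of the six-membered ring, outside the new ring.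

This reaction's class has a card, which rests on 57 reactions of our own computing; each is, as drawn, an azide-tetrazole ring closure, and has a path that joins its two ends; all of them start from a 2-azidopyridine with a group at position 4. Energies are electronic energies at ωB97M-V/def2-TZVP//B3LYP-D3(BJ)/def2-SVP in the gas phase; a barrier counts from the minimum at the reactant end of the path. From 19.7 kcal/mol to 20.4 kcal/mol run the middle eight tenths of the card's barriers; the median of all is 20.1 kcal/mol. How far such an estimate carries, the members show: left out in turn and given the median of the others, they are missed by 0.2 kcal/mol on the mean; for 100% of them the estimate lies within two kcal/mol. Left out in its turn, this reaction is given 20.1 kcal/mol. Its calculated barrier is 19.8 kcal/mol. Against the card's middle eight tenths this barrier lies at the span's lower edge. At 0.3 kcal/mol too high, the estimate's miss is about as large as the card's mean error of 0.2 kcal/mol. At the saddle point, N5-N2 measures 1.97 Å to 1.99 Å in eight of ten of the card's reactions, 1.98 Å by the card's estimate and 1.99 Å in the calculation. By how far its bonds have changed, this is an early transition state.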